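Notes for later: a ketene meets an aldehyde. Groups first, read off the drawing `O=[C:9]=[CH:7]Br.O=[N+]([O-])c1cccc([CH:3]=[O:4])c1>>O=[N+]([O-])c1cccc([C@@H:3]2[C@H:7](Br)[C:9](=O)[O:4]2)c1`. On the ketene side, C9 carries the carbonyl oxygen and is doubly bonded to C7, and C7 carries one hydrogen and the bromine. On the aldehyde side, C3 carries one hydrogen and the aryl ring and is doubly bonded to O4. The nitro group on that ring stands meta to the ring carbon that bears C3. The only formal charges as drawn belong to the nitro group, and that group is the same on both sides of the arrow.

Now what has to happen. Two bonds form: C7-C3 and C9-O4. Each joins one partner to the other, carbon to carbon at one end and carbon to oxygen at the other. C7-C9 drops to a single bond, and C3-O4 drops to a single bond. Nothing leaves: the bromine stays on C7, the aryl ring stays on C3, and each of these two carbons keeps its hydrogen. Count at C9: it starts with two double bonds and ends with one double bond and two single bonds. C3 starts with one double bond and ends with four single bonds. The product as drawn holds a four-membered ring of three carbons and one oxygen, and one of those carbons carries the carbonyl oxygen. Going round it: O4, C3, C7, C9, back to O4. C3 and C7 are neighbours in that ring, and both are drawn with a defined configuration.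

No structure was relaxed in a solvent: each number there rests on single points at the gas-phase geometries and is set against the gas phase; energies are electronic, at B3LYP-D3(BJ)/def2-SVP, the barrier counted from the complex of the two partners; 0.5 kcal/mol or less counts as about the same. In the calculation this step has a barrier of 21.2 kcal/mol in the gas phase. The conductor-like model lowers the barrier by 2.0 kcal/mol in acetonitrile and lowers it by 1.0 kcal/mol in toluene. SMD lowers the barrier by 2.9 kcal/mol in acetonitrile and lowers it by 1.4 kcal/mol in toluene. For acetonitrile SMD leaves the barrier 0.9 kcal/mol below the conductor-like model's, the larger of the two gaps between the models. Charges are IAO charges. The labelled atoms are C7 and C9 of the ketene and C3 and O4 of the aldehyde group, and at them C7-C3 and C9-O4 form; C7-C9 drops to a single bond and C3-O4 drops to a single bond. The labelled atoms bear 0.12 e less charge, whatever its sign, at the transition state than at the reactant end of the path. Take 100 steps computed alike whose labelled atoms bear over 0.10 e less charge, signs aside, at the transition state: acetonitrile in the conductor-like model lowers the barrier in 31 of them, leaves it about the same in 35 and raises it in 34; this step is among the 31 with the lower barrier; in SMD acetonitrile lowers this step's barrier.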